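Two bonds do the work in `n1(cc(c2c1nccc2)S(c1n2ccsc2n[c:4]1[Cl:9])(=O)=O)[C@@H]1CCCN(C1)CC.CCC[NH2:5]>>c1(n2c(n[c:4]1[NH2+:5]CCC)scc2)S(=O)(c1c2c(n([C@H]3CN(CCC3)CC)c1)nccc2)=O.[Cl-:9]`: C4-N5 has to be made and C4-Cl9 has to be broken. In the substrate, C4 is a ring carbon that carries Cl9 and is bonded to a ring nitrogen and to the carbon bearing the sulfonyl group. In the propylamine, N5 carries two hydrogens, one of them H5. In the product, N5 has a formal positive charge and keeps H5, and Cl9 stands alone as chloride. In kind, the step is an attack of a neutral amine on a heteroaryl carbon that bears chlorine.

How high is the barrier of this step, and what exactly do I quote when someone asks for that number? Which kind of energy, and counted from where? Before any energy, note that the measure is gas-phase electronic energy, from the separate molecules, unless said otherwise. The source of energies and structures is OrbMol v2, a neural network potential. This step has a barrier of 20.1 kcal/mol in electronic energy above the separate molecules. A single starting conformer underlies the barrier.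

A chemist planning a reaction asks what stands beside that figure. The treatment of low modes after Grimme gives each vibration an entropy between that of a harmonic oscillator and that of a free rotor, closer to the rotor the softer the vibration, while zero-point energy and enthalpy stay harmonic. Swap the kind of energy and the same saddle point comes with a barrier of 34.4 kcal/mol in free energy (low modes after Grimme, at 298 K and 1 atm) above the separated molecules. Side by side, the barrier counted from the separated molecules grows by 14.3 kcal/mol as free energy is used instead of electronic energy.

Next, where does the count begin? Is the zero set with the two molecules apart, or with them lying together as a pair? For the pair, the step has a barrier of 27.7 kcal/mol in electronic energy above the partners' complex. On the two zeros, the electronic barrier is 7.6 kcal/mol higher from the complex of the two partners than from the separated molecules. The free-energy figure gets the same treatment, and there the step comes with a barrier of 28.7 kcal/mol in free energy above the complex of the two partners.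

What comes out of the step as a whole? The step shows a -15.3 kcal/mol reaction energy in electronic energy from start to end of the path, the products lying together as an ion pair (a count that starts at the reactant complex). The potential was built to copy ωB97M-V in def2-TZVPD. To agree with DFT on similar steps, the energy of the saddle point was lowered by three tenths of a kcal/mol.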